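`CC(C)C/[CH:1]=[CH:3]/[CH2:5][SiH2:8]C>>CC(C)C[C@H:1]([SiH2:8]C)[CH:3]=[CH2:5]`

`C[SiH2:8][CH2:5]/[CH:3]=[CH:1]/c1ccc(F)cc1>>C[SiH2:8][C@H:1](c1ccc(F)cc1)[CH:3]=[CH2:5]`

The pair shown is made of two reactions of a single class: from left to right as drawn, a 1,3-silyl shift of an allylsilane each time.

Both reactions share one reacting unit: a chain of three carbon atoms, C1, C3 and C5, and a silicon atom, Si8, that carries a methyl group and two hydrogens. On the left-hand side of each reaction stands an allylsilane: Si8 is bonded to the methylene carbon C5 at one end of the chain, and C1, at the other end, is an alkene carbon. On the right-hand side stands its isomer, in which Si8 is bonded to C1 and C5 is the terminal methylene carbon of a vinyl group. The Si8-C1 bond forms and the Si8-C5 bond breaks. C5-C3 rises to a double bond, and C3-C1 drops to a single bond.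

The one group that is changed is the substituent on C1. The isobutyl member has an isobutyl group there, joined through its methylene carbon. The 4-fluorophenyl member has a 4-fluorophenyl ring, joined through a ring carbon, and its fluorine stands further off, para to that carbon. On each side of each reaction, the group sits directly on C1, an atom whose bonds change, and next to C3.

In the solvent model no structure is relaxed again: reactants and products stand as optimised in the gas phase; both reaction energies are defined alike: the difference between the reactant and the product, each at its lowest located minimum, with the left-hand side subtracted; two reaction energies within 1.0 kcal/mol of each other are too close to call; otherwise the more negative one is named as the lower; what is compared throughout is the electronic reaction energy at B3LYP-D3(BJ)/def2-SVP.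

Taken in the gas phase, the reaction energy is 3.2 kcal/mol in the isobutyl member's case and 6.2 kcal/mol in the 4-fluorophenyl member's: the isobutyl member is lower in reaction energy by 3.0 kcal/mol.

In a conductor-like polarizable continuum model of toluene the isobutyl member shows a reaction energy of 3.2 kcal/mol, the 4-fluorophenyl member one of 6.1 kcal/mol; the difference comes to 2.9 kcal/mol, and the lower value belongs to the isobutyl member.

The 4-fluorophenyl member's reaction energy less the isobutyl member's equals the energy of an exchange on paper, in which the 4-fluorophenyl member's reaction runs forwards and the isobutyl member's backwards.

Putting the conductor-like model of toluene in place of the gas phase shifts the isobutyl member's reaction energy by 0.0 kcal/mol and the 4-fluorophenyl member's by -0.1 kcal/mol; with its sign, the difference is +3.0 kcal/mol before and +2.9 kcal/mol after the change, 0.1 kcal/mol apart.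

For 241 pairs from 183 reactions of the class, a reaction energy shifts by 0.1 kcal/mol in the median, a difference by 0.1 kcal/mol (sizes only); eight in ten differences change by 0.3 kcal/mol at most; a lower member is named in the gas phase in 133 pairs; in the conductor-like model of toluene that member stays lower in 127, gives way in none, and the call is too close in 6; this pair is part of that count.

On a further pair from this class, the difference in the gas phase serves as the estimate in the conductor-like model of toluene, to within 0.3 kcal/mol eight times out of ten; of the 133 ranked pairs the ranking survives in 127; for a single reaction energy the median shift, 0.1 kcal/mol, is not above the 0.1 kcal/mol by which a difference changes; the counts compare one setting with the other and give no verdict on the continuum model.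

The rule, applied to this pair, misses by 0.1 kcal/mol, within the 0.3 kcal/mol allowed; the isobutyl member stays the lower member, in the gas phase and in the conductor-like model of toluene.

How often such an estimate holds was counted on some computed cases of the class; for further cases it may hold less often.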